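Start with what sits at the reacting carbons in `C/[CH:6]=[S+:8]/[O-:5].c1coc([C:3]2=[CH:1]CCCC2)n1>>C[C@@H:6]1[S:8][O:5][C@@:3]2(c3ncco3)CCCC[C@@H:1]12`: a methyl group and one hydrogen on C6, an oxazole ring on C3, and one hydrogen on C1. As drawn, from left to right, this step is a 1,3-dipolar cycloaddition of a sulfine (a thiocarbonyl oxide) to an alkene. This sulfine has two forms, and this step starts from the one with the larger group on carbon across from the oxygen; its barrier and reaction energy count from that form alone.

The sulfine `C/[CH:6]=[S+:8]/[O-:5]` is a chain of three atoms: C6 is double-bonded to S8, and S8 carries O5, with a formal plus charge on S8 and a formal minus charge on O5. The alkene `c1coc([C:3]2=[CH:1]CCCC2)n1` is a cyclohexene whose double bond runs between C1 and C3. The oxazole on C3 is joined through its carbon that stands between its oxygen and its nitrogen. Four methylene groups complete the six-membered ring. Two bonds form: C6-C1 joins the sulfine carbon to the alkene carbon that bears hydrogen, and O5-C3 joins the sulfine oxygen to the alkene carbon that holds the oxazole. C6-S8 drops to a single bond, and C1-C3 drops to a single bond. In the product `C[C@@H:6]1[S:8][O:5][C@@:3]2(c3ncco3)CCCC[C@@H:1]12`, a five-membered ring of C1, C6, S8, O5 and C3 shares the C1-C3 bond with the six-membered carbocycle, and both formal charges are gone. C3 holds O5, the oxazole, C1 and a methylene group, with no hydrogen. C6 holds the methyl group, one hydrogen, S8 and C1. The drawing fixes the configuration at C1, C3 and C6.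

Barriers are heights above the separated molecules; every barrier here is an electronic energy at B3LYP-D3(BJ)/def2-SVP; a solvent model enters by single points alone, on the geometries optimised in the gas phase. This step's barrier stands at 6.4 kcal/mol in the gas phase and at 8.2 kcal/mol in a conductor-like polarizable continuum model of acetonitrile; the shift with the change of medium is +1.8 kcal/mol. Across the 492 steps counted in this class, the median of the shifts is +2.5 kcal/mol, and +1.2 kcal/mol to +3.6 kcal/mol is the span of eight in ten; this step, itself not counted, lies within that span. With a further step of the class in view, the barrier in the conductor-like model of acetonitrile is estimated as the one in the gas phase plus 2.5 kcal/mol, in most cases within 1.3 kcal/mol, the span's greatest distance from the median; that margin is on the change of medium alone; with 1.3 kcal/mol of margin on 2.5 kcal/mol, eight cases of ten share the sign of the shift, while its size runs from +1.2 kcal/mol to +3.6 kcal/mol. With this step's own numbers the rule reads 6.4 kcal/mol plus 2.5 kcal/mol, or 8.9 kcal/mol, and the calculation in the conductor-like model of acetonitrile has 8.2 kcal/mol, so that 0.7 kcal/mol lies between the two, inside the margin; the barrier in the gas phase, left as it is, lies 1.8 kcal/mol from the value computed in the conductor-like model of acetonitrile.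

How often such an estimate holds was counted on some computed cases of the class; for further cases it may hold less often.

Oxidised sulfur needs a larger basis than def2-SVP. For steps of this kind the more reliable ωB97M-V/def2-TZVP puts the gas-phase barrier about 12 kcal/mol higher than B3LYP-D3(BJ)/def2-SVP does, which would make it about 18 kcal/mol for this step.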